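I start from the drawing: `CC(=O)[C:6]#[N+:4][S-:3].c1coc([C:1]#[N:5])n1>>CC(=O)[c:6]1[n:4][s:3][c:1](-c2ncco2)[n:5]1`. An acetyl group sits on C6. C6 is triple-bonded to N4, and N4 is bonded to S3. N4 carries the positive formal charge and S3 the negative one. On the other partner, C1 is triple-bonded to N5. C1 also bears an oxazole ring, attached at the ring carbon between the ring oxygen and the ring nitrogen. Two bonds form: C6-N5 and S3-C1. C6, N4, S3, C1 and N5 make up a five-membered ring in the product.

The step drawn here, read from left to right, is a 1,3-dipolar cycloaddition of a nitrile sulfide to a nitrile.

Now my questions. How high is the saddle point? Does its height depend on the kind of energy? From where do I count it?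

I need a convention before I quote anything. What follows is electronic energy at ωB97M-V/def2-TZVP on geometries from B3LYP-D3(BJ)/def2-SVP in the gas phase wherever nothing else is named, with each barrier counted from the separated molecules. I begin with the bare saddle point, and the calculation places it at a barrier of 3.7 kcal/mol in electronic energy above the separated molecules at ωB97M-V/def2-TZVP//B3LYP-D3(BJ)/def2-SVP in the gas phase. That is my reference.

Next kind of energy. With zero-point energy I have a barrier of 4.5 kcal/mol in electronic energy with zero-point energy above the separated molecules at ωB97M-V/def2-TZVP//B3LYP-D3(BJ)/def2-SVP in the gas phase. I write that down and turn to enthalpy, where I have a barrier of 4.1 kcal/mol in enthalpy above the separated molecules at ωB97M-V/def2-TZVP//B3LYP-D3(BJ)/def2-SVP in the gas phase.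

The harmonic treatment yields a barrier of 17.2 kcal/mol in free energy (harmonic, 1 atm) above the separated molecules at ωB97M-V/def2-TZVP//B3LYP-D3(BJ)/def2-SVP in the gas phase.

The low modes need a decision. Grimme's treatment gives each vibration an entropy between that of a harmonic oscillator and that of a free rotor, the softer the vibration the closer to the rotor, while zero-point energy and enthalpy stay harmonic. With it I note a barrier of 18.1 kcal/mol in free energy (low modes after Grimme, 1 atm) above the separated molecules at ωB97M-V/def2-TZVP//B3LYP-D3(BJ)/def2-SVP in the gas phase.

Then the standard state. I switch to molar concentration and take a barrier of 15.3 kcal/mol in free energy (harmonic, 1 M) above the separated molecules at ωB97M-V/def2-TZVP//B3LYP-D3(BJ)/def2-SVP in the gas phase. Grimme's treatment at that standard state yields a barrier of 16.2 kcal/mol in free energy (low modes after Grimme, 1 M) above the separated molecules at ωB97M-V/def2-TZVP//B3LYP-D3(BJ)/def2-SVP in the gas phase.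

Now I move the zero. The two partners also form a complex, and I count from that minimum. Here I find a barrier of 10.7 kcal/mol in electronic energy above the complex of the two partners at ωB97M-V/def2-TZVP//B3LYP-D3(BJ)/def2-SVP in the gas phase. With Grimme's low modes I find a barrier of 12.7 kcal/mol in free energy (low modes after Grimme, 1 atm) above the complex of the two partners at ωB97M-V/def2-TZVP//B3LYP-D3(BJ)/def2-SVP in the gas phase.

How far apart do the two zeros lie? Counted from the complex of the two partners the barrier in electronic energy at B3LYP-D3(BJ)/def2-SVP in the gas phase is 8.4 kcal/mol higher than counted from the separated molecules. Keep basis-set superposition in mind: with a double-zeta basis, partners that sit close use each other's basis functions, so the complex and the saddle point both come out a few kcal/mol too low relative to the separated molecules.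

Now I follow the path to the ring. The path ends with a reaction energy of -49.1 kcal/mol in electronic energy between the minima at the two ends of the path at B3LYP-D3(BJ)/def2-SVP in the gas phase. The calculation also has a reaction energy of -57.9 kcal/mol in electronic energy between the minima at the two ends of the path at ωB97M-V/def2-TZVP//B3LYP-D3(BJ)/def2-SVP in the gas phase.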